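`O=[S@@:7]1[CH2:6][CH:5]=[CH:3][CH2:4][O:2]1>>O=[S:7]=[O:2].[CH2:6]=[CH:5][CH:3]=[CH2:4]`

`O=[S@@:7]1[CH2:6][C:5](c2cccc(F)c2)=[CH:3][CH2:4][O:2]1>>O=[S:7]=[O:2].Fc1cccc([C:5](=[CH2:6])[CH:3]=[CH2:4])c1`

The pair shown is made of two reactions of a single class: each time, from left to right as drawn, a retro-hetero-Diels-Alder loss of sulfur dioxide from a sultine to a diene.

The single change between the two structures is the group on C5: the hydrogen member carries hydrogen there, the 3-fluorophenyl member a 3-fluorophenyl group. On the left-hand side of each reaction stands one molecule, a six-membered ring of S7, C6, C5, C3, C4 and O2, with a double bond between C5 and C3 and a second oxygen doubly bonded to S7. On the right-hand side of each stand two molecules: sulfur dioxide, which holds S7 and O2, and an open chain of four carbons in the sequence C6, C5, C3, C4. Between the two sides, C6-S7 and C4-O2 are lost. The right-hand side has double bonds at C6-C5, C3-C4 and O2-S7, all three single on the left-hand side, and C5-C3, double on the left-hand side, is a single bond on the right-hand side. The changed group stands on C5 on both sides, and C5 is itself an atom whose bonds change, as an end of C6-C5 and of C5-C3. It is also next to C6, an end of C6-S7. On the right-hand side the group sits on an inner carbon of the diene.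

Right-hand side less left-hand side, taken between the separate, relaxed molecules of the two sides: that is either member's reaction energy; reactants and products keep the structures optimised at B3LYP-D3(BJ)/def2-SVP, where their harmonic frequencies are computed as well; what is compared throughout is the reaction energy at B3LYP-D3(BJ)/def2-SVP in the gas phase; lower means further towards the negative; at 1.0 kcal/mol or less apart, two reaction energies are too close to call; each free energy is that of ideal gases at 1 atm and 298.15 K; one molecule ends as two in both reactions: translation and rotation are gained at the cost of vibration, a gain of entropy that the free energy counts and the electronic energy does not.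

In electronic energy the hydrogen member shows a reaction energy of 14.4 kcal/mol, the 3-fluorophenyl member one of 16.5 kcal/mol; the difference comes to 2.1 kcal/mol, and the lower value belongs to the hydrogen member.

The hydrogen member has a reaction energy of -1.6 kcal/mol in free energy, the 3-fluorophenyl member one of 0.2 kcal/mol; the difference comes to 1.8 kcal/mol, and the lower value belongs to the hydrogen member.

On paper, the 3-fluorophenyl member's reaction forwards and the hydrogen member's backwards add up to an exchange, whose energy is the 3-fluorophenyl member's reaction energy less the hydrogen member's.

The hydrogen member's reaction energy shifts by -16.0 kcal/mol between electronic energy and free energy; the 3-fluorophenyl member's shifts by -16.3 kcal/mol; the difference was +2.1 kcal/mol and becomes +1.8 kcal/mol: a change of 0.3 kcal/mol.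

The count for this class covers 306 pairs built from 266 reactions: 0.4 kcal/mol is the median size of a difference's change, 16.2 kcal/mol that of a reaction energy's shift; in eight pairs out of ten the change is 0.7 kcal/mol or less; ranking is possible in electronic energy for 159 pairs: in free energy the ranking comes out the same in 138, opposite in none, too close to call in 21; this pair was itself counted for the class.

For one more pair from the class, the difference in electronic energy is kept as the estimate in free energy, with 0.7 kcal/mol either way covering eight cases out of ten; the lower member stays the lower in 138 of 159 pairs that can be ranked; for a single reaction energy the median shift is 16.2 kcal/mol: at least twice a difference's 0.4 kcal/mol; the 0.7 kcal/mol reflects how the differences scatter, not how accurate the harmonic treatment is.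

Held against that rule, this pair's difference changes by 0.3 kcal/mol, within the rule's 0.7 kcal/mol; the ranking is the same both times: the hydrogen member lies lower in electronic energy and in free energy.

How often such an estimate holds was counted on some computed cases of the class; for further cases it may hold less often.

The def2-SVP basis is too small for the bonds of oxidised sulfur. The electronic reaction energies are better taken from ωB97M-V/def2-TZVP, which on the same geometries gives +8.8 kcal/mol for the hydrogen member and +9.9 kcal/mol for the 3-fluorophenyl member. In free energy, by the same corrections as above, they become -7.2 kcal/mol for the hydrogen member and -6.4 kcal/mol for the 3-fluorophenyl member, so there the two reaction energies are too close to rank. In free energy the step for the 3-fluorophenyl member is therefore downhill, not uphill.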